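The bonds that have to be made and broken carry their atom labels in the reaction as drawn: `CO[C@@]1(C)C[C@@H:5]2[N:1]=[N:7][C@@:9]1(C)[N:3]=[N:8]2>>CO[C@@]1(C)C[CH:5]=[N:1][N:7]=[C:9]1C.[N:8]#[N:3]`.

As drawn, from left to right, this step is a retro-Diels-Alder loss of dinitrogen from the bicyclic adduct of an azine and an alkene.

What is the reactant? The reactant `CO[C@@]1(C)C[C@H:5]2[N:8]=[N:3][C@:9]1(C)[N:7]=[N:1]2` is a cage in which the bridgehead carbons C5 and C9 are joined by three bridges of two atoms each. One bridge is the pair N1 and N7, linked by a double bond, with N1 on C5 and N7 on C9. The second is the pair N3 and N8, also linked by a double bond, with N3 on C9 and N8 on C5. The third is made of carbon: a methylene group on C5, bonded to a quaternary carbon on C9. Any two of these bridges, with the bridgeheads, make a ring of six atoms.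

What sits at the reacting atoms? C5 bears one hydrogen. C9 bears a methyl group. The four nitrogen atoms bear no substituent. The quaternary carbon next to C9 bears a methyl group and a methoxy group, and none of its bonds is among those that change.

Which bonds break? Two bonds break: C9-N3 and N8-C5. These are the two links that tie the second bridge to the bridgeheads, and with them the pair N3 and N8 leaves the cage as a molecule of its own.

What is new in the products? The cage has become one ring of six atoms in `CO[C@@]1(C)C[CH:5]=[N:1][N:7]=[C:9]1C`, made up of the first bridge, the third bridge and both former bridgeheads. In this ring, C5-N1 rises to a double bond, C9-N7 rises to a double bond, and N1-N7 drops to a single bond. C5 still bears its hydrogen and C9 its methyl group. In `[N:8]#[N:3]`, N3-N8 rises to a triple bond, and these two atoms are bonded to each other alone.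

Both barriers count from the reactant at its lowest located minimum, at B3LYP-D3(BJ)/def2-SVP, with geometries and harmonic frequencies of that level, as an ideal gas at 298.15 K and 1 atm; in this class one molecule passes through the saddle point. A Gibbs free energy of activation adds to the electronic barrier the changes in zero-point energy, thermal enthalpy and, times minus the temperature, entropy. A correction of -2.6 kcal/mol leads from 9.9 kcal/mol in electronic energy to 7.3 kcal/mol in free energy. One molecule keeps its translation and nearly all its rotation: the entropy term alone comes to -1.0 kcal/mol. 214 reactions of the class are counted: their median correction is -2.2 kcal/mol, and four of five run from -2.4 kcal/mol to -1.9 kcal/mol; here it lies under that range. A margin of 0.3 kcal/mol around the electronic barrier less 2.2 kcal/mol took in at least four in five of these reactions: keep it for a further reaction. Here: 9.9 kcal/mol less 2.2 kcal/mol leaves 7.7 kcal/mol, against 7.3 kcal/mol computed: 0.4 kcal/mol apart, outside the margin.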